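The ring in which the bonds change has five atoms at the transition state of either path. Three of those atoms belong to `CC[C:2]#[N+:3][N-:7]C`: C2, N3 and N7. C2 carries an ethyl group, N7 carries a methyl group, and the drawing puts a formal plus charge on N3 and a formal minus charge on N7. The other two belong to the alkene `C/[CH:8]=[CH:6]\CC#N`: C6 and C8, joined by a double bond. C8 carries a methyl group, and C6 carries a methylene that holds the cyano group.

The chain from C2 through N3 to N7 has two ends and the double bond has two ends, so they can pair up in two ways. N3 stands in the middle of the chain and forms no new bond on either path. Path 2 joins C2 to C6 and N7 to C8: `CC[C:2]#[N+:3][N-:7]C.C/[CH:8]=[CH:6]\CC#N>>CC[C:2]1=[N:3][N:7](C)[C@H:8](C)[C@@H:6]1CC#N`. Its product, `CC[C:2]1=[N:3][N:7](C)[C@H:8](C)[C@@H:6]1CC#N`, has C8, with its methyl group, on N7, and C6, with the cyano side chain, on C2. Path 1 swaps the pairing, joining C2 to C8 and N7 to C6: `CC[C:2]#[N+:3][N-:7]C.C/[CH:8]=[CH:6]\CC#N>>CC[C:2]1=[N:3][N:7](C)[C@H:6](CC#N)[C@@H:8]1C`. Its product, `CC[C:2]1=[N:3][N:7](C)[C@H:6](CC#N)[C@@H:8]1C`, has C6 on N7 and C8 on C2. The two products have the same formula and differ in which ring carbon carries which side chain. On both paths C6-C8 drops to a single bond, and C2-N3 drops from a triple to a double bond.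

To follow the bonds along each path, bond orders are Wiberg bond orders in the IAO basis, at B3LYP-D3(BJ)/def2-SVP. For someone who wants one of these two rings, the questions are plain. At the transition state, how far has each new bond come? Does one of the two run ahead of the other on either path? How high is each barrier, and can the two barriers be told apart? What, if anything, separates the two transition states? Nothing in the drawing answers these, so the calculation has to.

Take path 2. C2-C6 has made 25% of its change in bond order at the transition state of path 2, and N7-C8 has made 25% of its change in bond order. Which of the two has come further here? At the transition state of path 2, N7-C8 and C2-C6 are about equally far along.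

Now path 1, with its other pairing. C2-C8 has made 25% of its change in bond order at the transition state of path 1, and N7-C6 has made 22% of its change in bond order. The same question again: which new bond has come further? C2-C8 and N7-C6 are about equally far along at the transition state of path 1.

Next come the heights, the numbers a chemist reaches for when deciding what to try. Unless the sentence names something else, read every energy as electronic energy at ωB97M-V/def2-TZVP on geometries from B3LYP-D3(BJ)/def2-SVP in the gas phase and every barrier as measured from the separated molecules. With that convention, the barrier in electronic energy above the separated molecules at ωB97M-V/def2-TZVP//B3LYP-D3(BJ)/def2-SVP in the gas phase on path 1, 4.2 kcal/mol, and that on path 2, 4.4 kcal/mol, are about the same. Put as a gap, the barrier in electronic energy above the separated molecules at ωB97M-V/def2-TZVP//B3LYP-D3(BJ)/def2-SVP in the gas phase of path 2 and that of path 1 lie 0.2 kcal/mol apart, which counts as about the same. For the choice between the two rings, path 1 and path 2 lie too close to name a winner.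

On the product side, the reaction energy in electronic energy between the separate, relaxed molecules of the two sides at ωB97M-V/def2-TZVP//B3LYP-D3(BJ)/def2-SVP in the gas phase on path 1, -73.0 kcal/mol, and that on path 2, -72.4 kcal/mol, are about the same.

Back to the transition states, one question at a time. How far along is each, taken as a whole? The mean share of their change in bond order that the two forming bonds have made at the transition state of path 1, 23%, and that at the transition state of path 2, 25%, are about the same. Where do they stand on the way from start to product? The transition state is early in both paths. How evenly do the two new bonds grow? The synchronicity at the transition state of path 1, 0.94, is smaller than that at the transition state of path 2, 1.00.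

A final look, at the level used for the geometries: the barrier in electronic energy above the separated molecules at B3LYP-D3(BJ)/def2-SVP in the gas phase on path 1, 0.7 kcal/mol, and that on path 2, 0.3 kcal/mol, are about the same.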